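Look at the groups around the reacting atoms in the drawing: `CN1[CH2:3][CH:5]=[C:1](C[Si](C)(C)C)[CH2:6]1>>Cn1[cH:3][cH:5][c:1](C[Si](C)(C)C)[cH:6]1.[H][H]`. The step drawn here, read from left to right, is a loss of dihydrogen from a five-membered ring (a 1,4-elimination across the ring). The reactant is a five-membered ring of one nitrogen and four carbons. Its nitrogen carries a methyl group and is bonded to both C3 and C6, the two carbons that give up hydrogen. C3 and C6 are ring methylene carbons with two hydrogens each; H3 on C3 and H6 on C6 are the ones that leave. Next to C3 stands C5, which bears one hydrogen. Next to C6 stands C1, which carries the trimethylsilylmethyl group, a methylene linking the ring to a silicon with three methyl groups. C5 and C1 are joined by the ring's one double bond. In the step, H3-C3 breaks, C6-H6 breaks and H3-H6 forms. C5-C1 drops to a single bond, and C3-C5 and C1-C6 each rise to a double bond. New in the product: a ring with two double bonds, one hydrogen each on C3 and C6, and a free dihydrogen molecule. Counted from the reactant at its lowest located minimum: electronic energies, gas phase, geometries from B3LYP-D3(BJ)/def2-SVP throughout. 48.6 kcal/mol at M06-2X/def2-TZVP, 47.8 kcal/mol at ωB97M-V/def2-TZVP: this step's barrier moves by -0.8 kcal/mol between the two. Computed alike, 266 steps of its class show a median move of -1.1 kcal/mol; between -1.7 kcal/mol and -0.9 kcal/mol fall eight of ten moves: this step lies over the upper end of that span. For a next step computed alike expect the barrier at ωB97M-V/def2-TZVP within 0.6 kcal/mol of its barrier at M06-2X/def2-TZVP plus the class's median: for eight of ten or more of the counted steps the allowance was enough. Left as they are, this step's two barriers are 0.8 kcal/mol apart; the sum comes to 47.5 kcal/mol with the median, 0.3 kcal/mol away: within the allowance; that allowance is the span's longer side from the median: a step can lie beyond the end nearer the median and within the allowance. This step is one of the 266 steps counted.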